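Notes to self on one displacement step. The forecaster could see the structures, the bonds that change, the level, the medium and what was asked; it could see no number of the calculation.

The structures: `CCc1ccc(-c2nc3c(c(C)nn3-c3ccccc3)c(-c3ccccc3[C:5](=O)[O-:8])c2C#N)cc1.Fc1ccc([CH2:6][Br:9])cc1>>CCc1ccc(-c2nc3c(c(C)nn3-c3ccccc3)c(-c3ccccc3[C:5](=O)[O:8][CH2:6]c3ccc(F)cc3)c2C#N)cc1.[Br-:9]`. As drawn, from left to right, this step is a displacement of halide from an alkyl halide by a carboxylate.

Reading the drawing: the substrate has a pyridine ring fused to a pyrazole ring. The pyridine ring carries a cyano group, an ethylphenyl group and an aryl ring with the carboxylate at its ortho position. O8 belongs to that carboxylate, on C5. C6 is the methylene carbon of the fluorobenzyl bromide and carries Br9. O8-C6 forms and C6-Br9 breaks, which gives the ester and bromide.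

The forecaster reasoned that a bare carboxylate should be a strong nucleophile. It argued that the two partners would be held together by contacts and that part of this binding would have to be given up at the saddle point. The forecaster thought the ring on C6 should help the saddle point. It expected bromide to be a good leaving group. It thought the para fluorine should have only a small net effect. Against this, it reasoned that charge shared over two oxygens and drained into the cyano-bearing framework would make a less aggressive nucleophile. The forecaster weighed these effects and guessed a figure for the barrier. It judged that a clearly exothermic step should have a somewhat early transition state. It also reasoned that the benzylic centre should favour a fairly loose one. It expected C6-Br9 to be stretched and O8-C6 to be long at the transition state, and it guessed a length for each.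

Now the calculation. Trained on ωB97M-V/def2-TZVPD data, the neural network potential OrbMol v2 supplied geometries and energies; only one starting conformer was followed. For the energies, unless something else is named, an energy here is an electronic energy from OrbMol v2 in the gas phase and a barrier is counted from the complex of the two partners.

How high is the step? The climb comes out as a barrier of 13.0 kcal/mol. The blind forecast of 13.0 kcal/mol for the barrier was exactly right, which counts as a hit.

Next, the geometry. By bond order is meant the Wiberg bond order from GFN2-xTB, by charge the GFN2-xTB charge, on the potential's geometries. The three reacting atoms make an angle O8-C6-Br9 of 166° at the transition state. Between the partners, the substrate has given up charge at the transition state, and the fluorobenzyl bromide has taken up charge at the transition state. The bonds at the saddle point carry these values: O8-C6 with a bond order of 0.29 at the transition state, C6-Br9 with a bond order of 0.50 and C5-O8 with a bond order of 1.39.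

Now the bond to bromine. The reactant has C6-Br9 measuring 1.98 Å at the reactant end of the path, and the saddle point has C6-Br9 measuring 2.47 Å at the transition state. The forecast of 2.36 Å for C6-Br9 was 0.11 Å too short, which counts as a hit.

Now the new bond to oxygen. The ester in the product has O8-C6 measuring 1.46 Å at the product end of the path, and the saddle point has O8-C6 measuring 2.05 Å at the transition state. The forecast of 2.05 Å for O8-C6 was exactly right, which counts as a hit.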